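`C[C:6]([CH3:1])=[CH:2]/[C:4](C)=[N:8]/c1ccncc1`

At the reactant end of the path, the atoms C1, C6, C2, C4 and N8 form a chain, with every bond still as drawn on the left of this equation: `C[C:6]([CH3:1])=[CH:2]/[C:4](C)=[N:8]/c1ccncc1>>C[C:6](=[CH2:1])/[CH:2]=[C:4](/C)[NH:8]c1ccncc1`. C6 carries two methyl groups, one of which is C1, and stands doubly bonded to C2, which bears one hydrogen. A single bond joins C2 to the imine carbon C4. C4 bears a methyl group of its own and a double bond to N8. N8 carries a six-membered pyridine ring, attached through the carbon opposite the ring nitrogen. H1 is one of the three hydrogens on C1.

As drawn, from left to right, this step is a [1,5] sigmatropic shift of hydrogen from a methyl group, cis to the imine carbon and facing the lone pair of nitrogen, to the nitrogen of a 1-azadiene, giving a dienamine.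

On the right of the equation the former H1 stands on N8, so H1-N8 forms and H1-C1 breaks. H1 thus passes from one end of the five-atom chain to the other. Along the chain, C1-C6 rises to a double bond and C2-C4 rises to a double bond; C6-C2 drops to a single bond and C4-N8 drops to a single bond. In the right-hand structure C1 is a methylene end on C6, and N8 bears the former H1, the pyridine ring and a single bond to C4. The second methyl group on C6, the methyl group on C4 and the pyridine ring carry through as drawn.

The drawing gives no energies and no distances. Here the level is B3LYP-D3(BJ)/def2-SVP in the gas phase, energies are told in electronic energy and a barrier is measured from the minimum at the reactant end of the path, save where something else is named. The bond orders are of Wiberg's kind, in the IAO basis. The atom to watch is H1, and the two bonds to look at are H1-C1 and H1-N8: once 7% of the stretch of the path in which the bonds change lies behind, the electronic energy at B3LYP-D3(BJ)/def2-SVP in the gas phase has come to 10.3 kcal/mol above the minimum at the reactant end of the path; H1-N8 measures 1.88 Å (bond order 0.06), H1-C1 measures 1.10 Å (0.87). Along the path the bonds change in one stage.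

Where does the transition state lie? The transition state lies at 43% of the stretch of the path in which the bonds change. What lengths do H1-N8 and H1-C1 have at that place? Once 43% of the stretch of the path in which the bonds change lies behind, the electronic energy at B3LYP-D3(BJ)/def2-SVP in the gas phase has come to 24.8 kcal/mol above the minimum at the reactant end of the path; H1-N8 measures 1.32 Å (bond order 0.44), H1-C1 measures 1.39 Å (0.45). How high is the transition state? The calculation gives a barrier of 24.8 kcal/mol at B3LYP-D3(BJ)/def2-SVP in the gas phase, in electronic energy, above the minimum at the reactant end of the path. Beside it stands a barrier of 29.2 kcal/mol at ωB97M-V/def2-TZVP//B3LYP-D3(BJ)/def2-SVP in the gas phase, in electronic energy, above the minimum at the reactant end of the path. How far have the forming and breaking bonds come, by bond order, at the transition state? The two forming and breaking bonds have made 52% of their change in bond order at the transition state, on average: by that measure (under 40% early, over 60% late) it is central; where it lies on the way, in per cent of the stretch, is another measure.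

Then the bonds to look at are again H1-N8 and H1-C1: once 51% of the stretch of the path in which the bonds change lies behind, the electronic energy at B3LYP-D3(BJ)/def2-SVP in the gas phase has come to 22.2 kcal/mol above the minimum at the reactant end of the path; H1-N8 measures 1.17 Å (bond order 0.61), H1-C1 measures 1.53 Å (0.27). The point at 51% of that stretch is not the path's end: its energy stands 19.1 kcal/mol above the minimum at the product end of the path. The step carries a 3.1 kcal/mol reaction energy at B3LYP-D3(BJ)/def2-SVP in the gas phase, in electronic energy, between the minima at the two ends of the path.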